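The reaction as drawn is `[BH3-:4][NH3+:7].CC(C)(c1ccco1)[CH:8]=[O:6]>>[BH2:4][NH2:7].CC(C)(c1ccco1)[CH2:8][OH:6]`. The step drawn here, read from left to right, is a transfer of two hydrogens from an amine borane to a carbonyl group. On the left, B4 of the amine borane carries three hydrogens, H4 among them, and a negative formal charge; its neighbour N7 carries three hydrogens, H7 among them, and a positive formal charge. In the carbonyl partner, C8 holds one hydrogen and is double-bonded to O6. Next to C8 stands a carbon bearing two methyl groups and a furan ring, a five-membered ring with one oxygen, joined to that carbon through the ring atom beside the ring oxygen. H4 leaves B4 and passes to C8: B4-H4 breaks and H4-C8 forms. H7 leaves N7 and passes to O6: H7-N7 breaks and H7-O6 forms. C8-O6 drops to a single bond. The organic product is an alcohol, with two hydrogens on C8 and the former H7 on O6. B4 and N7 each end with two hydrogens and no formal charge. Every barrier is taken from the separated molecules; the structures are the gas-phase ones throughout, and a solvent model is laid on them in single-point calculations; every barrier here is an electronic energy at B3LYP-D3(BJ)/def2-SVP. The barrier of this step is 7.3 kcal/mol in a conductor-like polarizable continuum model of acetonitrile, 8.7 kcal/mol in the SMD (solvation model based on density) continuum model of acetonitrile, and the shift is +1.4 kcal/mol. In the class as counted, 292 steps, this change of model moves the barrier by +1.4 kcal/mol in the median; +1.1 kcal/mol to +1.6 kcal/mol covers eight of ten steps; this step, itself counted, lies within that span. If a further step of this class is in question, to get the barrier in the SMD model of acetonitrile, add 1.4 kcal/mol to the one in the conductor-like model of acetonitrile; the margin that goes with the estimate is 0.3 kcal/mol, the farthest that the span runs from its median; the margin speaks of the shift alone and leaves open whether either model is right. Put to this step, the rule gives 7.3 kcal/mol plus 1.4 kcal/mol, or 8.7 kcal/mol: to the tenth the barrier computed in the SMD model of acetonitrile; without the 1.4 kcal/mol of the rule the gap is 1.4 kcal/mol.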